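`C/[N+:6]([O-:3])=[CH:7]/c1cccs1.FC(F)(F)[C:9]#[CH:1]`

I start with the atoms. C7 carries a thiophene ring and one hydrogen, and it is double-bonded to N6. N6 carries a methyl group and O3, the atom with the negative charge. On the other partner, C9 carries the trifluoromethyl group and C1 carries a hydrogen. I write the step out: `C/[N+:6]([O-:3])=[CH:7]/c1cccs1.FC(F)(F)[C:9]#[CH:1]>>C[N:6]1[O:3][C:9](C(F)(F)F)=[CH:1][C@H:7]1c1cccs1`. Two bonds form, C7-C1 and O3-C9. C7-N6 drops to a single bond. C1-C9 drops to a double bond. The new ring contains N6, O3, C9, C1 and C7. The step drawn here, read from left to right, is a 1,3-dipolar cycloaddition of a nitrone to an alkyne.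

Now the energies. The saddle point and the minima on both sides were optimised at B3LYP-D3(BJ)/def2-SVP in the gas phase. Every other level is a single point on those structures. Two questions stand open for me. How high is this saddle point? How far does the number differ from level to level? Energies are given in electronic energy at B3LYP-D3(BJ)/def2-SVP in the gas phase and a barrier is counted from the complex of the two partners, unless something else is named.

I begin with the level of the optimisation. The calculation gives a barrier of 15.9 kcal/mol at B3LYP-D3(BJ)/def2-SVP in the gas phase, in electronic energy, above the complex of the two partners. For the whole step I note a -36.4 kcal/mol reaction energy at B3LYP-D3(BJ)/def2-SVP in the gas phase, in electronic energy, between the minima at the two ends of the path.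

I move on to the same basis set under another name, B3LYP/def2-SVP. Here the saddle point stands at a barrier of 18.0 kcal/mol at B3LYP/def2-SVP//B3LYP-D3(BJ)/def2-SVP in the gas phase, in electronic energy, above the complex of the two partners. The two ends of the path are separated by a -35.9 kcal/mol reaction energy at B3LYP/def2-SVP//B3LYP-D3(BJ)/def2-SVP in the gas phase, in electronic energy, between the minima at the two ends of the path. I set this beside my reference: with B3LYP-D3(BJ)/def2-SVP as the reference, B3LYP/def2-SVP//B3LYP-D3(BJ)/def2-SVP gives a barrier, counted from the complex of the two partners, that is 2.1 kcal/mol higher, in electronic energy in the gas phase.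

Next comes another basis set, B3LYP-D3(BJ)/def2-TZVP. This single point yields a barrier of 18.1 kcal/mol at B3LYP-D3(BJ)/def2-TZVP//B3LYP-D3(BJ)/def2-SVP in the gas phase, in electronic energy, above the complex of the two partners. The step as a whole comes out with a -32.5 kcal/mol reaction energy at B3LYP-D3(BJ)/def2-TZVP//B3LYP-D3(BJ)/def2-SVP in the gas phase, in electronic energy, between the minima at the two ends of the path. Again I place it beside the reference: with B3LYP-D3(BJ)/def2-SVP as the reference, B3LYP-D3(BJ)/def2-TZVP//B3LYP-D3(BJ)/def2-SVP gives a barrier, counted from the complex of the two partners, that is 2.2 kcal/mol higher, in electronic energy in the gas phase.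

Now I change functional and basis set at once, with M06-2X/6-311+G(d,p). I read a barrier of 17.1 kcal/mol at M06-2X/6-311+G(d,p)//B3LYP-D3(BJ)/def2-SVP in the gas phase, in electronic energy, above the complex of the two partners. The step has a -40.1 kcal/mol reaction energy at M06-2X/6-311+G(d,p)//B3LYP-D3(BJ)/def2-SVP in the gas phase, in electronic energy, between the minima at the two ends of the path. Against the reference, with B3LYP-D3(BJ)/def2-SVP as the reference, M06-2X/6-311+G(d,p)//B3LYP-D3(BJ)/def2-SVP gives a barrier, counted from the complex of the two partners, that is 1.2 kcal/mol higher, in electronic energy in the gas phase.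

One level remains, PBE0-D3(BJ)/def2-TZVP. It brings a barrier of 15.4 kcal/mol at PBE0-D3(BJ)/def2-TZVP//B3LYP-D3(BJ)/def2-SVP in the gas phase, in electronic energy, above the complex of the two partners. For the step I write down a -42.3 kcal/mol reaction energy at PBE0-D3(BJ)/def2-TZVP//B3LYP-D3(BJ)/def2-SVP in the gas phase, in electronic energy, between the minima at the two ends of the path. I finish with the shift: with B3LYP-D3(BJ)/def2-SVP as the reference, PBE0-D3(BJ)/def2-TZVP//B3LYP-D3(BJ)/def2-SVP moves the barrier, counted from the complex of the two partners, by no more than 0.5 kcal/mol, in electronic energy in the gas phase: the two values count as about the same.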